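The ring of atoms in which the bonds change can be traced on the reaction as drawn for the methoxy member, `CO[c:8]1o[cH:1][cH:4][cH:3]1.COC(=O)OC[CH:2]=[O:5]>>COC(=O)OC[C@@H:2]1[C@@H:1]2O[C@@:8](OC)([CH:3]=[CH:4]2)[O:5]1`. Going round it one meets C1, C2, O5, C8, C3 and C4, six atoms, and in both members the calculation has an exo transition state on this ring. Two bonds form, C1-C2 and C8-O5, while C2-O5, C1-C4 and C3-C8 drop to single bonds and C4-C3 rises to a double bond. The partner `COC(=O)OC[CH:2]=[O:5]` supplies C2 and O5, and the other reactant carries the group that is varied. The methoxy member starts from `CO[c:8]1[cH:3][cH:4][cH:1]o1`, the methylthio member from `CS[c:8]1[cH:3][cH:4][cH:1]o1`, and nothing else differs. The exchanged group stands on C8, an atom that gains a bond in this step. What does exchanging oxygen for sulfur at this position do to the barrier? Unless something else is named, barriers are counted from the separated molecules and given in electronic energy, in the gas phase, at ωB97M-V/def2-TZVP//B3LYP-D3(BJ)/def2-SVP. In the calculation, going from the methoxy member to the methylthio member raises the barrier in electronic energy above the separated molecules at ωB97M-V/def2-TZVP//B3LYP-D3(BJ)/def2-SVP in the gas phase by 5.7 kcal/mol, from 12.5 kcal/mol to 18.2 kcal/mol.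

Now the two transition states, bond by bond. By bond order is meant the Wiberg bond order in the IAO basis, at B3LYP-D3(BJ)/def2-SVP. The bond that touches the exchanged position is C8-O5: what share of its change has it made in each member? The share of its change in bond order that C8-O5 has made at the transition state of the methoxy member, 26%, is smaller than that at the transition state of the methylthio member, 33%. C1-C2 joins two atoms that carry neither group; how far has this bond come? The share of its change in bond order that C1-C2 has made at the transition state of the methylthio member, 71%, is larger than that at the transition state of the methoxy member, 65%. Which of the two bonds stands further along inside each member? At the transition state of the methoxy member, C8-O5 is less advanced than C1-C2, and C1-C2 is further along than C8-O5 at the transition state of the methylthio member. Over the pair of forming bonds, the mean share of their change in bond order that the two forming bonds have made at the transition state of the methylthio member, 52%, is larger than that at the transition state of the methoxy member, 46%. How evenly do the two change? The synchronicity at the transition state of the methylthio member, 0.64, is larger than that at the transition state of the methoxy member, 0.58. Where on the path do the two saddle points lie? The transition state is central in both members.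

Where does the step end? The reaction energy in electronic energy between the separate, relaxed molecules of the two sides at ωB97M-V/def2-TZVP//B3LYP-D3(BJ)/def2-SVP in the gas phase for the methoxy member, -8.4 kcal/mol, is lower than that for the methylthio member, -1.5 kcal/mol. One further pair of barriers stands beside the first: the barrier in electronic energy above the separated molecules at B3LYP-D3(BJ)/def2-SVP in the gas phase for the methylthio member, 15.3 kcal/mol, is higher than that for the methoxy member, 9.9 kcal/mol.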